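Groups on the reacting atoms, read off `O=[c:2]1[o:7][c:6](-c2ccccc2)[n:1][n:9]1-c1ccc(F)cc1>>O=[C:2]=[O:7].Fc1ccc([N-:9][N+:1]#[C:6]c2ccccc2)cc1`: C6 carries a phenyl ring, N9 carries a phenyl ring with fluorine para to the nitrogen, and C2 carries a doubly bonded oxygen outside the ring. N1 has no substituent at all, and O7 is the ring oxygen, with nothing on it. The reactant is a single neutral molecule, a five-membered ring that runs C2, O7, C6, N1, N9 and back to C2. Worth noting for later: C2 is bonded to three heteroatoms, namely its carbonyl oxygen, O7 and N9. C6 sits between O7 and N1, and N9 sits between N1 and C2, which puts the aryl-bearing nitrogen right next to the carbonyl carbon.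

One molecule comes apart into two here. C6-O7 breaks and N9-C2 breaks, cutting the ring in two places, and no atoms that were apart become joined. The fragment holding C2 leaves as carbon dioxide: C2-O7 rises to a double bond, and C2 now bears two doubly bonded oxygens. The other fragment is an open chain from N9 through N1 to C6, where C6-N1 rises to a triple bond, N1 bears a formal positive charge and N9 a formal negative charge.

A card (a summary in numbers, counted over reactions of one class) of this reaction's class rests on 33 reactions that we have computed ourselves; each is, as drawn, a loss of carbon dioxide from a 1,3,4-oxadiazol-2(3H)-one to a nitrile imine; all of them start from a 1,3,4-oxadiazol-2(3H)-one with a methyl, phenyl or pentafluorophenyl group at position 5 and a carbon-bound group on the nitrogen at position 3. Measured from the minimum at the reactant end of the path, every barrier here is an electronic energy at ωB97M-V/def2-TZVP//B3LYP-D3(BJ)/def2-SVP in the gas phase. The card's barriers: median 59.2 kcal/mol; eight in ten from 57.3 kcal/mol to 60.1 kcal/mol. Estimating each member by the median of all the others gives a mean absolute error of 0.9 kcal/mol, and 88% of the members come out within two kcal/mol. Without this reaction in the count the card's median, its estimate, is 59.1 kcal/mol. This reaction's calculated barrier is 60.4 kcal/mol. Held against the range that eight in ten of the card's barriers fill, this barrier lies over its upper end. 1.3 kcal/mol too low: so the estimate came out, a miss larger than the card's mean error of 0.9 kcal/mol. At the saddle point, for C6-O7 the card's middle eight tenths run from 2.27 Å to 2.46 Å, the card's estimate is 2.30 Å, the calculated length 2.31 Å; for N9-C2 the card's middle eight tenths run from 1.66 Å to 1.78 Å, the card's estimate is 1.76 Å, the calculated length 1.77 Å.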